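The bond that forms in `FC(F)(F)[C:7](=[CH2:1])[CH-:8][N+:9]#[C:2]C(F)(F)F>>FC(F)(F)[C:7]1=[CH:8][N:9]=[C:2](C(F)(F)F)[CH2:1]1` is C2-C1, and as drawn no bond breaks. C7-C1 drops to a single bond, C2-N9 drops to a double bond and C8-C7 rises to a double bond. C1 is the methylene end of the reactant, C7 carries one trifluoromethyl group, and C2, at the other end of the chain, carries the second. In the reactant C8 bears the formal negative charge and N9 the formal positive charge, while the product carries no formal charges. The chain C1, C7, C8, N9, C2 has five atoms, so joining its two ends closes a five-membered ring. As drawn, from left to right, this step is a 1,5-electrocyclisation of a C-vinyl nitrile ylide.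

The saddle point and the minima on both sides were optimised at B3LYP-D3(BJ)/def2-SVP in gas phase, and each other level named here is a single point on those geometries. How high is the barrier on the way to the new bond? What does the reaction energy come to? How far do these numbers differ when the basis set is changed, and when the functional is changed? energies are given in electronic energy at B3LYP-D3(BJ)/def2-SVP in the gas phase and a barrier is counted from the reactant at its lowest located minimum, unless something else is named. The step has a 14.2 kcal/mol barrier at B3LYP-D3(BJ)/def2-SVP in the gas phase, in electronic energy, above the reactant at its lowest located minimum. The same step carries a reaction energy of -44.1 kcal/mol at B3LYP-D3(BJ)/def2-SVP in the gas phase, in electronic energy, between the reactant and the product, each at its lowest located minimum.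

A change of basis set comes next, with the functional kept. For the step, this single point gives a 12.8 kcal/mol barrier at B3LYP-D3(BJ)/6-31G(d)//B3LYP-D3(BJ)/def2-SVP in the gas phase, in electronic energy, above the reactant at its lowest located minimum. It also gives a reaction energy of -45.9 kcal/mol at B3LYP-D3(BJ)/6-31G(d)//B3LYP-D3(BJ)/def2-SVP in the gas phase, in electronic energy, between the reactant and the product, each at its lowest located minimum. Set against B3LYP-D3(BJ)/def2-SVP, B3LYP-D3(BJ)/6-31G(d)//B3LYP-D3(BJ)/def2-SVP lowers the barrier, counted from the reactant at its lowest located minimum, by 1.4 kcal/mol; both barriers are in electronic energy in the gas phase.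

A change of functional comes last, with the basis set of the geometry kept. The step now has a 13.8 kcal/mol barrier at PBE0-D3(BJ)/def2-SVP//B3LYP-D3(BJ)/def2-SVP in the gas phase, in electronic energy, above the reactant at its lowest located minimum. The same single point supplies a reaction energy of -50.8 kcal/mol at PBE0-D3(BJ)/def2-SVP//B3LYP-D3(BJ)/def2-SVP in the gas phase, in electronic energy, between the reactant and the product, each at its lowest located minimum. Set against B3LYP-D3(BJ)/def2-SVP, PBE0-D3(BJ)/def2-SVP//B3LYP-D3(BJ)/def2-SVP moves the barrier, counted from the reactant at its lowest located minimum, by 0.4 kcal/mol: the two values count as about the same; both barriers are in electronic energy in the gas phase.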